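What does this azimine do to this alkene, bond by bond, and what barrier does the step have?

Start with what sits on the reacting atoms of the azimine, `C/[N:7]=[N+:2](\C)[N-:5]C(=O)C(F)(F)F`. N7 carries a methyl group and is drawn double-bonded to N2. N2, the middle nitrogen, carries a second methyl group and the formal positive charge. N5, at the other end of the chain, carries the formal negative charge and a trifluoroacetyl group, whose carbonyl carbon is bonded directly to N5 and holds a trifluoromethyl group. In the alkene, `C/[CH:4]=[CH:1]/C`, C4 and C1 each carry one methyl group and one hydrogen, and the double bond joins them. The product is drawn as `C[N:7]1[N:2](C)[N:5](C(=O)C(F)(F)F)[C@H:1](C)[C@H:4]1C`.

As drawn, from left to right, this step is a 1,3-dipolar cycloaddition of an azimine to an alkene.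

The two ends of the nitrogen chain are the atoms that bond to the alkene. N7-C4 forms at one end of the chain, and N5-C1 forms at the other. In the same step N7-N2 drops to a single bond and C4-C1 drops to a single bond. What is new in the product is a saturated ring of five atoms: the chain of three nitrogens, closed by the two former alkene carbons. N7 now bears C4 beside its methyl group, N5 bears C1 beside its trifluoroacetyl group, and the formal charges on N2 and N5 are gone from the drawing.

Measured from the separated molecules, the two barriers share one level, B3LYP-D3(BJ)/def2-SVP in the gas phase, which also gave geometries and harmonic frequencies; in this class two molecules meet at the saddle point. A barrier with zero-point energy is the electronic barrier plus the change in the energy that vibrations retain at absolute zero. This step's barrier: 3.9 kcal/mol in electronic energy, 5.5 kcal/mol with zero-point energy; the correction is +1.6 kcal/mol. 198 of this class's steps give a median correction of +1.6 kcal/mol; their middle four fifths span +1.2 kcal/mol to +2.0 kcal/mol; the step told here lies inside that range. With 1.6 kcal/mol added, the electronic barrier met the barrier with zero-point energy within 0.4 kcal/mol in at least four of five counted steps; the same serves for a further step of the class. On this step the rule predicts 5.5 kcal/mol, the calculation finds 5.5 kcal/mol, 0.0 kcal/mol away, inside the margin.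

How often such an estimate holds was counted on some computed cases of the class; for further cases it may hold less often.

This step's electronic barrier is better taken from ωB97M-V/def2-TZVP, which on the same geometries gives 11.3 kcal/mol.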